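`CC[N:3]=[N+:1]=[N-:4].CC(=O)[C:5](C)=[CH2:9]`

Five atoms, N3, N1, N4, C9 and C5, make up the ring in which the bonds change. The reaction as drawn is `CC[N:3]=[N+:1]=[N-:4].CC(=O)[C:5](C)=[CH2:9]>>CC[N:3]1[N:1]=[N:4][CH2:9][C@:5]1(C)C(C)=O`. The step drawn here, read from left to right, is a 1,3-dipolar cycloaddition of an azide to an alkene.

The structures give the bond changes directly. In `CC[N:3]=[N+:1]=[N-:4]` three nitrogen atoms form a chain: N3 carries the ethyl group, N1 in the middle carries a formal positive charge, and N4 at the far end carries a formal negative charge. In `[CH2:9]=[C:5](C)C(C)=O` a double bond joins C5, which bears a methyl group and an acetyl group, to the methylene end C9. Two bonds form, N3-C5 and N4-C9, so the chain and the alkene close into the ring of `CC[N:3]1[N:1]=[N:4][CH2:9][C@:5]1(C)C(C)=O`. Read around that ring, the atoms run N3, N1, N4, C9, C5. N3-N1 drops to a single bond, and so does C5-C9. N1 and N4 are joined by a double bond in both drawings. The drawn ring carries no formal charges, and C5 now holds four different groups: N3, C9, the methyl group and the acetyl group. The transition state is s-trans: the non-reacting carbonyl group on C5 has its oxygen on the side of its bond to C5 away from the double bond C5-C9.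

The path runs in one stage. Barriers are counted from the complex of the two partners; unless something else is named they are given in electronic energy, in the gas phase, at B3LYP-D3(BJ)/def2-SVP. In what comes next, by bond order is meant the Wiberg bond order in the IAO basis.

The atoms to watch along the path are N3 and C5 on one side of the ring, N4 and C9 on the other. 1% into the stretch of the path in which the bonds change, the electronic energy at B3LYP-D3(BJ)/def2-SVP in the gas phase stands at 8.8 kcal/mol above the complex of the two partners; N3-C5 is 2.57 Å long (bond order 0.04), N4-C9 is 2.60 Å long (0.06).

Where on the path does the transition state lie? The transition state lies at 46% of the stretch of the path in which the bonds change.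

How high does the path climb? The calculation gives a barrier of 18.8 kcal/mol in electronic energy above the complex of the two partners at B3LYP-D3(BJ)/def2-SVP in the gas phase. Beside this stands a barrier of 23.2 kcal/mol in electronic energy above the complex of the two partners at ωB97M-V/def2-TZVP//B3LYP-D3(BJ)/def2-SVP in the gas phase.

How far have the two forming bonds come at that saddle point? The two forming bonds have made 36% of their change in bond order at the transition state, on average: by that measure (under 40% early, over 60% late) it is early; where it lies on the way, in per cent of the stretch, is another measure.

Look next at the same four atoms, N3, C5, N4 and C9. 49% into the stretch of the path in which the bonds change, the electronic energy at B3LYP-D3(BJ)/def2-SVP in the gas phase stands at 18.6 kcal/mol above the complex of the two partners; N3-C5 is 2.14 Å long (bond order 0.32), N4-C9 is 2.01 Å long (0.48). At 49% of that stretch the path is not yet at its end: the energy there lies 35.6 kcal/mol above the minimum at the product end of the path. The step has a reaction energy in electronic energy between the minima at the two ends of the path at B3LYP-D3(BJ)/def2-SVP in the gas phase that comes to -17.0 kcal/mol.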